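Look at the two molecules as drawn, and start with the groups on the reacting atoms. One molecule is `[CH:5]#[N+:1][NH-:6]`: C5 carries one hydrogen, N6 carries one hydrogen and a formal negative charge, and N1 between them carries a formal positive charge. The other is `C[C:9]#[C:8]c1ccc(C#N)cc1`: C9 bears a methyl group, C8 bears a para-cyanophenyl ring, and a triple bond joins the two carbons.

What has to happen? Each end of the three-atom unit must find a carbon of the triple bond, and there are two ways to arrange that. On path 1, C5-C9 forms and N6-C8 forms, giving `C[c:9]1[cH:5][n:1][nH:6][c:8]1-c1ccc(C#N)cc1`. On path 2, C5-C8 forms and N6-C9 forms, giving `C[c:9]1[nH:6][n:1][cH:5][c:8]1-c1ccc(C#N)cc1`. Both products are pyrazoles, five-membered rings with two adjacent nitrogens. Where do the groups end up? On path 1 the ring-bearing C8 sits next to N6, and on path 2 the methyl-bearing C9 sits there.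

Which pairing would you back from the drawing alone? The forecaster reasoned that the highest occupied orbital of the dipole would donate into the lowest empty orbital of the alkyne. The forecaster thought that the donor orbital would have its large coefficient on C5. It reasoned that the cyano-bearing ring would pull density toward C8 and would leave the larger acceptor lobe on C9. Large lobe should meet large lobe, pairing C5 with C9 and N6 with C8. The forecaster expected that path 1 would have the lower barrier.

Unless something else is named, barriers are counted from the complex of the two partners and given in electronic energy, in the gas phase, at ωB97M-V/def2-TZVP//B3LYP-D3(BJ)/def2-SVP. Now the barriers: the blind forecast that path 1 would have the lower barrier does not hold: the barrier in electronic energy above the complex of the two partners at ωB97M-V/def2-TZVP//B3LYP-D3(BJ)/def2-SVP in the gas phase on path 1, 14.3 kcal/mol, and that on path 2, 14.5 kcal/mol, are about the same.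

Let us walk to the saddle points and see what each path looks like there. In both paths the reacting atoms form a ring of five atoms at the transition state. What do the forming bonds measure? Path 1 shows lengths of 2.27 Å for C5-C9 and 2.50 Å for N6-C8 at the transition state of path 1. Path 2 has lengths of 2.33 Å for C5-C8 and 2.37 Å for N6-C9 at the transition state of path 2.

Now put the two barriers side by side. The barrier in electronic energy above the complex of the two partners at ωB97M-V/def2-TZVP//B3LYP-D3(BJ)/def2-SVP in the gas phase of path 2 and that of path 1 lie 0.2 kcal/mol apart, which counts as about the same. Path 1 and path 2 lie too close to name a winner.

How far have the bonds come at these saddle points? Before you read on, note that the charges are IAO charges and the bond orders are of Wiberg's kind, in the IAO basis, at B3LYP-D3(BJ)/def2-SVP. With that settled, the transition state is early in both paths. Take path 2 on its own: at the transition state of path 2, C5-C8 and N6-C9 are about equally far along.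

And the charges? The two paths are about the same in the charge on C5 and the charge on N6, all at the transition state. What about the two carbons of the former triple bond? Path 1 carries -0.06 e on C8 at the transition state of path 1 and -0.04 e on C9. Path 2 carries -0.10 e on C8 at the transition state of path 2 and 0.00 e on C9.

What about the products? The reaction energy in electronic energy between the minima at the two ends of the path at ωB97M-V/def2-TZVP//B3LYP-D3(BJ)/def2-SVP in the gas phase on path 2, -105.3 kcal/mol, is lower than that on path 1, -103.5 kcal/mol.

How do the barriers look at the level that built the geometries? Path 1 has a barrier on path 1 of 13.2 kcal/mol in electronic energy above the complex of the two partners at B3LYP-D3(BJ)/def2-SVP in the gas phase. Path 2 shows a barrier on path 2 of 13.7 kcal/mol in electronic energy above the complex of the two partners at B3LYP-D3(BJ)/def2-SVP in the gas phase.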